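Let us start with what the forecaster had on the board. It could see the structures, the bonds that change, the level and the medium, and it saw no number of the calculation. We draw the reaction the same way: `[H]/N=[CH:6]/C.CC1CC1[NH2:3]>>[H]/N=[C:6](/C)[NH:3]C1CC1C.[H][H]`. Partner A is `[H]/N=[CH:6]/C`, which bears C6 and H6, and partner B is `CC1CC1[NH2:3]`, which bears H3 and N3.

Let us read the drawing before anything else. In partner A, C6 carries a methyl group and H6, and it has a double bond to nitrogen. In partner B, N3 stands on a ring of three carbons, and that ring bears a methyl group. Two bonds form, N3-C6 and H3-H6. Two bonds break, C6-H6 and N3-H3. At the transition state the reacting atoms form a ring of four atoms, running from N3 to H3, on to H6, on to C6 and back to N3.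

The forecaster judged that the orbital arrangement in this ring would be poor. It reasoned that the C6-H6 bond would be a strong, nonpolar bond on a doubly bonded carbon. It also reasoned, mistakenly, that one nitrogen lone pair would have to both attack C6 and hold the departing H3, which is in fact held by the separate N3-H3 bonding pair. The forecaster concluded that the barrier should stand above what a polar addition alone would cost. For the saddle point, the forecaster pictured the hydrogen molecule as nearly assembled. The forecaster expected the C6-H6 bond to be stretched, since it would be the strong bond that resists breaking. The forecaster concluded that the transition state should sit late, because the product side would be reached by loss of a stable small molecule and the step would be roughly thermoneutral to uphill.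

Now we turn to the calculation, and one convention goes on the board ahead of any energy: barriers are counted from the separated molecules; unless something else is named they are given in electronic energy, in the gas phase, at ωB97M-V/def2-TZVP//B3LYP-D3(BJ)/def2-SVP. Across this step the calculation finds a 0.9 kcal/mol reaction energy in electronic energy between the separate, relaxed molecules of the two sides at ωB97M-V/def2-TZVP//B3LYP-D3(BJ)/def2-SVP in the gas phase. For the climb we write down a barrier in electronic energy above the separated molecules at ωB97M-V/def2-TZVP//B3LYP-D3(BJ)/def2-SVP in the gas phase that comes to 76.0 kcal/mol. The blind forecast of 78.0 kcal/mol for the barrier in electronic energy above the separated molecules at ωB97M-V/def2-TZVP//B3LYP-D3(BJ)/def2-SVP in the gas phase came out 2.0 kcal/mol too high, which counts as a hit.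

Next we look at the saddle point itself. The optimised structure has a single imaginary frequency of 1444i cm-1. Of the stretching of the four forming and breaking bonds in the imaginary mode, H3-H6 makes up 64%. That same structure has an H3-H6 distance of 1.29 Å at the transition state. The forecast of 0.98 Å for H3-H6 came out 0.31 Å too short. For comparison, the path ends with an H3-H6 distance of 0.76 Å at the product end of the path.

On partner A we begin with a C6-H6 distance of 1.11 Å at the reactant end of the path. The transition state has a C6-H6 distance of 1.73 Å at the transition state. The forecast of 1.50 Å for C6-H6 came out 0.23 Å too short. The remaining two bonds of the ring appear there as an N3-C6 distance of 1.58 Å and an N3-H3 distance of 1.14 Å.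

Where does the charge go? Charges are IAO charges and bond orders are Wiberg bond orders in the IAO basis, at B3LYP-D3(BJ)/def2-SVP. On the hydrogen that leaves partner A, the path runs from H6 with a charge of 0.09 e at the reactant end of the path to H6 with a charge of -0.35 e at the transition state. At the nitrogen of partner B, it runs from N3 with a charge of -0.54 e at the reactant end of the path to N3 with a charge of -0.29 e at the transition state. Partner A has taken up 0.38 e of charge at the transition state, and partner B has given up 0.38 e of charge at the transition state.

Our final question is how far each bond has travelled. Around C6, N3-C6 stands at 70% of its change in bond order at the transition state, and C6-H6 stands at 66% of its change in bond order. Around H3, H3-H6 stands at 24% of its change in bond order, and N3-H3 stands at 36% of its change in bond order. Along the path the bonds change in one stage, and along the path N3-C6 changes before H3-H6. On average the four forming and breaking bonds stand at 49% of their change in bond order at the transition state. The blind forecast that the transition state would be late does not hold: the transition state is central.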